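Of the four ways the carbonyl group of `[O:3]=[CH:6]C1OCCO1` can add across the diene `[CH2:5]=[CH:7][C:1](=[CH2:8])Br`, which has the smallest barrier?

Start with the atoms. In the diene, C1 carries the bromine and is joined to the methylene end C8 and to C7, and C7 is joined to the other methylene end, C5. In the aldehyde, C6 is double-bonded to O3 and carries a five-membered ring with two oxygens. The two methylene ends have to bond to the two ends of the carbonyl group, and that can happen in two orientations. A chemist who wants one of these rings needs to know which end of the diene meets the carbonyl carbon.

The para reaction runs `Br[C:1]([CH:7]=[CH2:5])=[CH2:8].C1COC([CH:6]=[O:3])O1>>Br[C:1]1=[CH:7][CH2:5][C@@H:6](C2OCCO2)[O:3][CH2:8]1`: C5-C6 and C8-O3 form. The meta reaction runs `Br[C:1]([CH:7]=[CH2:5])=[CH2:8].C1COC([CH:6]=[O:3])O1>>Br[C:1]1=[CH:7][CH2:5][O:3][C@@H:6](C2OCCO2)[CH2:8]1`: C8-C6 and C5-O3 form. In the para product O3 is joined to C8, the methylene next to the carbon with the bromine. In the meta product O3 is joined to C5, and C6 is joined to C8. Either way a ring of six atoms closes, C1-C7 rises to a double bond, C5-C7 and C1-C8 drop to single bonds, and C6-O3 drops to a single bond.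

Each orientation comes with an exo and an endo transition state, and the four paths go by the names exo para, endo para, exo meta and endo meta. At each of these transition states the reacting atoms form a ring of six atoms. How far have the new bonds come there, and does the exo or endo label count for as much as the orientation?

Charges are IAO charges and bond orders are Wiberg bond orders in the IAO basis, at B3LYP-D3(BJ)/def2-SVP. In the para orientation, the two forming bonds have made 40% of their change in bond order on average at the transition state of the exo para path, and the two forming bonds have made 40% of their change in bond order on average at the transition state of the endo para path. In the meta orientation, the two forming bonds have made 40% of their change in bond order on average at the transition state of the exo meta path, and the two forming bonds have made 39% of their change in bond order on average at the transition state of the endo meta path.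

Now the heights. The setting, unless another is named: electronic energy, ωB97M-V/def2-TZVP//B3LYP-D3(BJ)/def2-SVP, the gas phase, with a barrier measured from the separated molecules. The calculation comes to a barrier of 20.9 kcal/mol in electronic energy above the separated molecules at ωB97M-V/def2-TZVP//B3LYP-D3(BJ)/def2-SVP in the gas phase on the exo para path. Beside it stands a barrier of 20.1 kcal/mol in electronic energy above the separated molecules at ωB97M-V/def2-TZVP//B3LYP-D3(BJ)/def2-SVP in the gas phase on the endo para path. The meta orientation has a barrier of 18.8 kcal/mol in electronic energy above the separated molecules at ωB97M-V/def2-TZVP//B3LYP-D3(BJ)/def2-SVP in the gas phase on the exo meta path. Its endo partner has a barrier of 19.6 kcal/mol in electronic energy above the separated molecules at ωB97M-V/def2-TZVP//B3LYP-D3(BJ)/def2-SVP in the gas phase on the endo meta path.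

Between the two meta paths, the barrier in electronic energy above the separated molecules at ωB97M-V/def2-TZVP//B3LYP-D3(BJ)/def2-SVP in the gas phase of the endo meta path and that of the exo meta path lie 0.8 kcal/mol apart, which counts as about the same. The exo meta path and the endo meta path lie too close to name a winner. Within the para orientation, the barrier in electronic energy above the separated molecules at ωB97M-V/def2-TZVP//B3LYP-D3(BJ)/def2-SVP in the gas phase on the exo para path, 20.9 kcal/mol, and that on the endo para path, 20.1 kcal/mol, are about the same. Across the two orientations, the barrier in electronic energy above the separated molecules at ωB97M-V/def2-TZVP//B3LYP-D3(BJ)/def2-SVP in the gas phase on the exo meta path, 18.8 kcal/mol, is lower than that on the endo para path, 20.1 kcal/mol. For the exo pair, going from the exo para path to the exo meta path lowers the barrier in electronic energy above the separated molecules at ωB97M-V/def2-TZVP//B3LYP-D3(BJ)/def2-SVP in the gas phase by 2.1 kcal/mol, from 20.9 kcal/mol to 18.8 kcal/mol. The four paths span a range of 2.1 kcal/mol between the lowest and the highest value of the barrier in electronic energy above the separated molecules at ωB97M-V/def2-TZVP//B3LYP-D3(BJ)/def2-SVP in the gas phase in the series.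

What differs at the transition states themselves? Do the two new bonds keep pace with each other? In rising order of the synchronicity at the transition state: the endo meta path, 0.75; the endo para path, 0.83, and the exo meta path, 0.83, about the same; the exo para path, 0.90. For the bonds themselves, at the transition state of the endo meta path, C8-C6 is further along than C5-O3.

Where along the road do the transition states stand? The transition state of the exo para path is central, and the transition state of the endo para path is central. The transition state of the exo meta path is early, and the transition state of the endo meta path is early.

What charge does the diene carbon bonding to C6 carry? The optimised structures have C5 with a charge of -0.29 e at the transition state of the exo para path, and beside it C8 with a charge of -0.31 e at the transition state of the exo meta path.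

And the products? In rising order of the reaction energy in electronic energy between the separate, relaxed molecules of the two sides at ωB97M-V/def2-TZVP//B3LYP-D3(BJ)/def2-SVP in the gas phase: the endo meta path, -33.7 kcal/mol, and the exo meta path, -33.7 kcal/mol, and the endo para path, -33.4 kcal/mol, and the exo para path, -33.4 kcal/mol, about the same.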